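Question: what is the barrier of this step, and on which choices does its number depend?

The step as drawn is `[CH2:2]=[NH+:9][CH2-:8].C[C:1](C)=[CH2:7]>>C[C:1]1(C)[CH2:8][NH:9][CH2:2][CH2:7]1`. C1 carries two methyl groups and is double-bonded to C7, a methylene end with no substituent. In the other partner N9 bears one hydrogen and a formal positive charge and stands between two methylene ends, C2 and C8; C2 is double-bonded to N9, and C8 carries a formal negative charge. As drawn, from left to right, this step is a 1,3-dipolar cycloaddition of an azomethine ylide to an alkene. Two bonds form, C2-C7 and C8-C1. C2-N9 drops to a single bond, and C7-C1 drops to a single bond. The product is a ring of five atoms, C1, C8, N9, C2 and C7, with both methyl groups on C1 and a hydrogen on N9.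

One saddle point joins these two ends, yet several numbers can be quoted as its barrier. What is the barrier in the plainest kind of energy? Where does it stand in each further kind? From which starting point is it counted?

Energies are given in electronic energy at ωB97M-V/def2-TZVP//B3LYP-D3(BJ)/def2-SVP in the gas phase and a barrier is counted from the separated molecules, unless something else is named. Counted that way, the step has a barrier of 3.6 kcal/mol at ωB97M-V/def2-TZVP//B3LYP-D3(BJ)/def2-SVP in the gas phase, in electronic energy, above the separated molecules. The first further kind brings a barrier of 5.5 kcal/mol at ωB97M-V/def2-TZVP//B3LYP-D3(BJ)/def2-SVP in the gas phase, in electronic energy with zero-point energy, above the separated molecules. Enthalpy is the next rung, with a barrier of 4.6 kcal/mol at ωB97M-V/def2-TZVP//B3LYP-D3(BJ)/def2-SVP in the gas phase, in enthalpy, above the separated molecules. Free energy comes next, and the climb comes out as a barrier of 16.9 kcal/mol at ωB97M-V/def2-TZVP//B3LYP-D3(BJ)/def2-SVP in the gas phase, in free energy (harmonic, 1 atm), above the separated molecules. A separate treatment of the low modes brings a barrier of 17.1 kcal/mol at ωB97M-V/def2-TZVP//B3LYP-D3(BJ)/def2-SVP in the gas phase, in free energy (low modes after Grimme, 1 atm), above the separated molecules.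

The standard state of a free energy of dissolved molecules is the fixed concentration at which each species is taken to stand. On that footing the harmonic treatment brings a barrier of 15.0 kcal/mol at ωB97M-V/def2-TZVP//B3LYP-D3(BJ)/def2-SVP in the gas phase, in free energy (harmonic, 1 M), above the separated molecules. The treatment of the low modes on the same footing brings a barrier of 15.2 kcal/mol at ωB97M-V/def2-TZVP//B3LYP-D3(BJ)/def2-SVP in the gas phase, in free energy (low modes after Grimme, 1 M), above the separated molecules.

Every number so far starts from the separated molecules. The two partners also meet in a complex, and that minimum at the reactant end of the path is a starting point of its own. Counted from it, the step has a barrier of 7.1 kcal/mol at ωB97M-V/def2-TZVP//B3LYP-D3(BJ)/def2-SVP in the gas phase, in electronic energy, above the complex of the two partners. In free energy the same zero carries a barrier of 11.3 kcal/mol at ωB97M-V/def2-TZVP//B3LYP-D3(BJ)/def2-SVP in the gas phase, in free energy (harmonic, 1 M), above the complex of the two partners.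

Where does the step lead? The step has a -67.0 kcal/mol reaction energy at ωB97M-V/def2-TZVP//B3LYP-D3(BJ)/def2-SVP in the gas phase, in electronic energy, between the minima at the two ends of the path. The same path has a -59.3 kcal/mol reaction energy at B3LYP-D3(BJ)/def2-SVP in the gas phase, in electronic energy, between the minima at the two ends of the path.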